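`C/[N+:6]([CH2-:3])=[CH:2]\C#N.COC[CH:4]=[CH2:5]`

Reading the groups at the reacting atoms off the drawing, the cyano group stands on C2, the methyl group on N6, the methoxymethyl group on C4, and plain methylene ends at C3 and C5, in `C/[N+:6]([CH2-:3])=[CH:2]\C#N.COC[CH:4]=[CH2:5]>>COC[C@H:4]1[C@H:2](C#N)[N:6](C)[CH2:3][CH2:5]1`. As drawn, from left to right, this step is a 1,3-dipolar cycloaddition of an azomethine ylide to an alkene.

Note to self on the two molecules. `[CH2-:3]/[N+:6](C)=[CH:2]/C#N` is the ylide: a three-atom unit of C2, N6 and C3, neutral overall, with the formal plus charge on N6 and the formal minus charge on C3. C2 is double-bonded to N6 and has one hydrogen beside its cyano group; C3 has two hydrogens. `[CH2:5]=[CH:4]COC` is allyl methyl ether: C4 and C5 make up its double bond, C4 with one hydrogen and the methoxymethyl group, C5 with two hydrogens. The ether oxygen stands one carbon away from C4, so it is not a reacting atom. The nitrile carbon of the cyano group is attached to C2 and is not a reacting atom either.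

The new bonds pair the substituted carbons with each other and the two methylene ends with each other. C2-C4 forms, and C3-C5 forms in the same step. C4-C5 drops to a single bond, and so does C2-N6. The transition state here is the exo one.

New in the product is a saturated five-membered ring of C2, C4, C5, C3 and N6, a pyrrolidine. N6 is now a neutral amine nitrogen bearing its methyl group, and no formal charge remains. C2 and C4, with the cyano and methoxymethyl groups, are stereocentres as drawn.

Geometries from B3LYP-D3(BJ)/def2-SVP; on them electronic energies in the gas phase, barriers from the complex of the two partners. At B3LYP-D3(BJ)/def2-SVP the saddle point lies 0.8 kcal/mol below the separated molecules and above the complex to which they first bind, 4.4 kcal/mol below them: the barriers here count from that complex. Keep basis-set superposition in mind: with a double-zeta basis, partners that sit close use each other's basis functions, so the complex and the saddle point both come out a few kcal/mol too low relative to the separated molecules. This step's barrier reads 3.6 kcal/mol at B3LYP-D3(BJ)/def2-SVP and 5.1 kcal/mol at B3LYP-D3(BJ)/def2-TZVP, a move by +1.5 kcal/mol. The class's own record, 308 steps computed alike: a median move of +1.4 kcal/mol, eight of ten from +0.8 kcal/mol to +1.9 kcal/mol: this step lies inside that span. For a next step of this class computed alike: add the class's median to the barrier at B3LYP-D3(BJ)/def2-SVP and allow for 0.6 kcal/mol: in eight of ten or more of these steps the sum lay that near the barrier at B3LYP-D3(BJ)/def2-TZVP. For this step too the sum came within the allowance: 5.0 kcal/mol, 0.1 kcal/mol from its barrier at B3LYP-D3(BJ)/def2-TZVP; taken as it is, the barrier at B3LYP-D3(BJ)/def2-SVP misses that at B3LYP-D3(BJ)/def2-TZVP by 1.5 kcal/mol; this step is one of the 308 steps counted.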